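Look first at what hangs on the atoms that react. In `CC(C)=C(C=O)c1ncco1` an aldehyde group sits on one end of a tetrasubstituted carbon-carbon double bond, and the other end of that double bond carries two methyl groups. With labels on the reacting atoms the step is `C/[C:7]([CH3:4])=[C:8](\c1ncco1)[CH:6]=[O:3]>>C[C:7](=[CH2:4])/[C:8](c1ncco1)=[CH:6]\[OH:3]`. The aldehyde carbon is C6, its oxygen is O3, and C6 hangs on C8. C8 is double-bonded to C7, and C4 is one of the two methyl carbons on C7. The hydrogen that moves is H4, which starts on C4.

All four members share this frame and this one event. The H4-C4 bond breaks and the H4-O3 bond forms: the hydrogen leaves a methyl group and ends on the aldehyde oxygen. The bonds in between change as well: C4-C7 rises to a double bond, C7-C8 drops to a single bond, C8-C6 rises to a double bond and C6-O3 drops to a single bond. What comes out is `[CH2:4]=[C:7](C)/[C:8](=[CH:6]\[OH:3])c1ncco1`, an enol with a methylene end on C7.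

Only the group on C8 changes. C8 stands in the middle of the chain C4, C7, C8, C6, O3, the atoms between the old and the new partner of the hydrogen. The series holds `C[C:7]([CH3:4])=[C:8]([CH:6]=[O:3])c1ncco1` with its oxazol-2-yl ring, `CC(=O)O[C:8]([CH:6]=[O:3])=[C:7](C)[CH3:4]` with its acetoxy group, `C[C:7]([CH3:4])=[C:8]([CH:6]=[O:3])CC(C)C` with its isobutyl group and `C[C:7]([CH3:4])=[C:8]([CH:6]=[O:3])c1cccc(C(F)(F)F)c1` with its 3-(trifluoromethyl)phenyl ring. As drawn, they fall into three kinds. Two put a ring carbon on C8: the oxazol-2-yl member and the 3-(trifluoromethyl)phenyl member. The acetoxy member puts an oxygen on C8, the only one of the four to do so. The isobutyl member puts a saturated carbon on C8, with the branch on the next carbon out.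

From the drawings alone the forecaster reasoned about the barriers. The forecaster reasoned that C6 and C8 would become enol-like and electron-rich while O3 would collect the hydrogen. It reasoned that a group on C8 able to donate a lone pair and conjugate with the growing enol should help most. The forecaster expected that the acetoxy group would do this and would be small enough to leave the reacting atoms undisturbed, and that its member would have the lowest barrier. The forecaster thought that the two ring groups would be twisted in the reactant and would gain conjugation on the way to the enol double bond. It reasoned that this relief should put them below a saturated group. The forecaster judged that the flat, narrow oxazol-2-yl ring would profit most and come second in rising order, and that the wider 3-(trifluoromethyl)phenyl ring would come third. The isobutyl group should offer no conjugation at all, and its branched shape should press against the turning aldehyde. The forecaster expected that this member would have the highest barrier.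

Now to the calculation, where energies are given in electronic energy at ωB97M-V/def2-TZVP//B3LYP-D3(BJ)/def2-SVP in the gas phase, unless something else is named, and a barrier is counted from the reactant at its lowest located minimum. The blind forecast that the barriers would rise in the order the acetoxy member, the oxazol-2-yl member, the 3-(trifluoromethyl)phenyl member and the isobutyl member does not hold: in rising order of the barrier in electronic energy above the reactant at its lowest located minimum at ωB97M-V/def2-TZVP//B3LYP-D3(BJ)/def2-SVP in the gas phase: the oxazol-2-yl member, 26.4 kcal/mol; the 3-(trifluoromethyl)phenyl member, 28.6 kcal/mol, and the isobutyl member, 29.5 kcal/mol, about the same; the acetoxy member, 32.3 kcal/mol. Between the members lies a range of 5.9 kcal/mol between the lowest and the highest value of the barrier in electronic energy above the reactant at its lowest located minimum at ωB97M-V/def2-TZVP//B3LYP-D3(BJ)/def2-SVP in the gas phase in the series.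

What does the saddle point look like from one group to the next? By bond order is meant the Wiberg bond order in the IAO basis, by charge the IAO charge, at B3LYP-D3(BJ)/def2-SVP. The transition state is central in all four members. For the two ring groups, the two forming and breaking bonds have made 52% of their change in bond order on average at the transition state of the oxazol-2-yl member, and the two forming and breaking bonds have made 53% of their change in bond order on average at the transition state of the 3-(trifluoromethyl)phenyl member. With the other two groups, the two forming and breaking bonds have made 54% of their change in bond order on average at the transition state of the acetoxy member, and the two forming and breaking bonds have made 53% of their change in bond order on average at the transition state of the isobutyl member.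

Next, the two bonds to the moving hydrogen, taken one against the other. H4-C4 and H4-O3 are about equally far along at the transition state of the oxazol-2-yl member, and H4-C4 and H4-O3 are about equally far along at the transition state of the acetoxy member. At the transition state of the 3-(trifluoromethyl)phenyl member, H4-C4 and H4-O3 are about equally far along, and at the transition state of the isobutyl member, H4-C4 and H4-O3 are about equally far along. One number for how evenly the bonds change is the synchronicity. The calculation assigns a synchronicity of 0.95 at the transition state of the oxazol-2-yl member and a synchronicity of 0.96 at the transition state of the acetoxy member. The remaining pair carries a synchronicity of 0.96 at the transition state of the isobutyl member and a synchronicity of 0.96 at the transition state of the 3-(trifluoromethyl)phenyl member.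

Then the hydrogen in flight, and the carbon it is leaving. The saddle point carries a charge of 0.27 e on H4 at the transition state of the oxazol-2-yl member and a charge of 0.27 e on H4 at the transition state of the acetoxy member, beside a charge of 0.26 e on H4 at the transition state of the isobutyl member and a charge of 0.27 e on H4 at the transition state of the 3-(trifluoromethyl)phenyl member. On the carbon, the optimised structures have a charge of -0.45 e on C4 at the transition state of the oxazol-2-yl member and a charge of -0.45 e on C4 at the transition state of the acetoxy member, beside a charge of -0.46 e on C4 at the transition state of the isobutyl member and a charge of -0.45 e on C4 at the transition state of the 3-(trifluoromethyl)phenyl member.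

Last comes the energy of the step as a whole, from the aldehyde to the enol. In rising order of the reaction energy in electronic energy between the separate, relaxed molecules of the two sides at ωB97M-V/def2-TZVP//B3LYP-D3(BJ)/def2-SVP in the gas phase: the oxazol-2-yl member, 5.1 kcal/mol; the 3-(trifluoromethyl)phenyl member, 6.7 kcal/mol, and the isobutyl member, 7.5 kcal/mol, about the same; the acetoxy member, 12.6 kcal/mol. Does the reaction energy go along with the barrier here? Among the four members, in every pair that differs in both, the lower barrier in electronic energy above the reactant at its lowest located minimum at ωB97M-V/def2-TZVP//B3LYP-D3(BJ)/def2-SVP in the gas phase goes with the lower reaction energy between the separate, relaxed molecules of the two sides.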